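`[CoH:5]<-1(<-[P:1](c2ccccc2)(c2ccccc2)c2ccccc2)(<-[CH:4](CO/N=C2/[C@@H]3CN(C2)CC3)=[CH2:2]1)(<-[C-]#[O+])<-[C-]#[O+]`

The oxime ether arm on C4, with the bridged bicyclic amine at its end, passes through this step untouched, and C4 stays attached to cobalt Co5 on both sides. The step is `[CoH:5]<-1(<-[P:1](c2ccccc2)(c2ccccc2)c2ccccc2)(<-[CH:4](CO/N=C2/[C@@H]3CN(C2)CC3)=[CH2:2]1)(<-[C-]#[O+])<-[C-]#[O+]>>[Co:5]([C@H:4](CO/N=C1/[C@H]2CCN(C1)C2)[CH3:2])(<-[C-]#[O+])(<-[P:1](c1ccccc1)(c1ccccc1)c1ccccc1)<-[C-]#[O+]`. At the start, C4 and C2 together hold Co5 side-on as an alkene, with H5 on Co5; at the end, C4 is a secondary alkyl carbon on Co5, and C2 is the methyl group it carries. What happens here is a hydride shift from cobalt to the end carbon of a bound alkene. In the starting complex Co5 carries triphenylphosphine and two carbon monoxide ligands. The origin of the geometries and energies is a neural network potential named OrbMol v2; OrbMol v2 aims to copy ωB97M-V/def2-TZVPD, and a small network trained at that level on like steps corrected energies and geometries alike. On Co5, P1 starts beside H5, and at the end it still stands beside H5. All three points were computed as singlets. One arrangement of the ligands was computed.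

The forecaster saw the structures, the type of step, the method and a remark on the start, but no number. The forecaster reasoned that the alkene had first to turn into line with the bond from Co5 to H5, and it judged that turn cheap in itself, because the two carbon monoxide ligands compete for the electrons of the metal and leave little back-donation to the alkene. It expected the turn to bring the substituted alkene nearer the bulky triphenylphosphine beside H5, and it reasoned that this crowding raised the saddle point above that of a simple ethene complex. It still judged hydride migration on cobalt easy, since the spherical orbital of hydrogen can keep bonding to metal and carbon at once, and it settled on a modest barrier that included the cost of turning. It weighed the loss of a metal-hydrogen bond and a side-on alkene against the gain of a carbon-hydrogen bond and a metal-alkyl bond, and it noted the open site left on the metal. It expected a new agostic contact from a neighbouring carbon-hydrogen bond, or a weak contact from the ether oxygen, to recover part of that loss, and, with the phosphine crowding the secondary alkyl, it concluded that the step was almost thermoneutral and slightly downhill. It pictured a tight saddle point, early to central, with H5 still near cobalt and the new bond from C2 to H5 still long.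

Values are gas-phase electronic energy, counted from the starting form. The computation shows a barrier that comes to 11.6 kcal/mol. A single initial conformer underlies the barrier. The guess for the barrier, 11.0 kcal/mol, turned out 0.6 kcal/mol too low. Counted from the start, the final form is 3.3 kcal/mol higher, and the product form faces a return barrier of 8.3 kcal/mol. The guess of -2.0 kcal/mol for the end minus the start was 5.3 kcal/mol too low. Zero-point energy is missing from the electronic energies, while a hydrogen moves in this step.

Turning from energies to geometry, C2-H5 forms, and Co5-H5 and Co5-C2 pass into an agostic contact. C2-H5 moves from 1.62 Å at the saddle point to 1.17 Å in the product form. The guess for C2-H5 at the saddle point, 1.70 Å, ended up 0.08 Å too long. At the transition state Co5-H5 reads 1.49 Å; it is 1.47 Å in the reactant form and 1.75 Å in the product form. The guess of 1.53 Å for Co5-H5 in the transition structure came out 0.04 Å too long. Co5-C2 reads 2.06 Å in the transition state, against 2.04 Å in the reactant form and 2.20 Å in the product form. At the saddle point C4-C2 stands at 1.42 Å; it is 1.40 Å in the reactant form and 1.50 Å in the product form, and Co5-C4 moves from 2.03 Å at the transition state to 1.95 Å in the product form. At the transition state the angle C4-Co5-H5 comes to 82°, and at the transition state the angle Co5-H5-C2 comes to 83°. The alkene starts turned across the bond from Co5 to H5 and has not fully lined up at the transition state. At the end H5 and C2 are held by Co5 in an agostic contact that is not drawn. No other reactive group of the molecule was tested. Just this one step of the cycle was computed. The calculation did not choose which carbon ends on cobalt; the drawing set it.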